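`C=C/[CH:2]=[N+:7](\C)[CH2-:3].C[Se][CH:4]=[CH2:6]`

What happens to the height of the barrier in this cycloaddition when only the group on C4 of the alkene is swapped?

Let us start with the drawing, with the methylseleno member as our example: `C=C/[CH:2]=[N+:7](\C)[CH2-:3].C[Se][CH:4]=[CH2:6]>>C=C[C@@H:2]1[N:7](C)[CH2:3][CH2:6][C@@H:4]1[Se]C`. The dipole `C=C/[CH:2]=[N+:7](\C)[CH2-:3]` is common to all four members. Look first at what sits on its reacting atoms. C2 carries a vinyl group, C3 is a methylene end, and the nitrogen between them, N7, carries a methyl group. The other partner is a terminal alkene. Its C6 is a plain methylene end, and its C4 holds the group that varies. Nothing on the dipole varies as drawn; the only drawn difference between the members lies on C4.

Now take a pencil and follow the atoms. Two bonds form, C2-C4 and C3-C6, and they close a ring of five atoms: C2, N7, C3, C6 and C4. In the same step C2-N7 drops to a single bond, and C4-C6 drops to a single bond as well. The vinyl group stays on C2, the methyl group stays on N7, and the varied group ends up on the ring carbon joined to C2.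

Next, the four alkenes. In two of them a heteroatom sits directly on C4: selenium in the methylseleno member, `[CH2:6]=[CH:4][Se]C`, and oxygen in the methoxy member, `[CH2:6]=[CH:4]OC`. In the other two a methylene carbon stands between C4 and the cyano or methoxy part: the cyanomethyl member, `C=CCC#N`, and the methoxymethyl member, `C=CCOC`. So the first pair has its varied atom one bond from a reacting carbon, and the second pair has its cyano carbon or ether oxygen two bonds from it. Keep these two pairs in mind, as we will come back to them.

What could one say before any calculation? The forecaster reasoned that a dipole with a high occupied orbital would react fastest with a partner that had a low empty orbital. It reasoned that selenium on C4 would pull density out of the double bond (probably a mistake, as selenium on an alkene is a weak pi donor), and it expected that this member would have the lowest barrier. The forecaster expected that the cyano group would withdraw through its one carbon, and it judged that the cyanomethyl member would come next. The forecaster reasoned that the ether oxygen of the methoxymethyl group would withdraw less through that carbon, and it judged that this member would sit third. The forecaster thought that the methoxy group on C4 would act as a strong pi donor, and it expected that this member would have the highest barrier.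

Turning to the calculation, unless something else is named, an energy here is an electronic energy at ωB97M-V/def2-TZVP on geometries from B3LYP-D3(BJ)/def2-SVP in the gas phase and a barrier is counted from the separated molecules. Now the barriers of the four members. The blind forecast that the barriers would rise in the order the methylseleno member, the cyanomethyl member, the methoxymethyl member and the methoxy member does not hold: in rising order of the barrier in electronic energy above the separated molecules at ωB97M-V/def2-TZVP//B3LYP-D3(BJ)/def2-SVP in the gas phase: the cyanomethyl member, -3.4 kcal/mol; the methoxymethyl member, -2.2 kcal/mol, and the methylseleno member, -1.4 kcal/mol, about the same; the methoxy member, 4.8 kcal/mol. Across the series the calculation finds a range of 8.2 kcal/mol between the lowest and the highest value of the barrier in electronic energy above the separated molecules at ωB97M-V/def2-TZVP//B3LYP-D3(BJ)/def2-SVP in the gas phase in the series.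

You may well ask what else moves from member to member. Let us take one quantity at a time, and begin with the energy of the whole step. For the full ring closure, in rising order of the reaction energy in electronic energy between the separate, relaxed molecules of the two sides at ωB97M-V/def2-TZVP//B3LYP-D3(BJ)/def2-SVP in the gas phase: the cyanomethyl member, -70.7 kcal/mol, and the methoxymethyl member, -70.3 kcal/mol, about the same; the methylseleno member, -67.3 kcal/mol; the methoxy member, -64.8 kcal/mol.

Does the reaction energy go along with the barrier here?

Among the four members, in every pair that differs in both, the lower barrier in electronic energy above the separated molecules at ωB97M-V/def2-TZVP//B3LYP-D3(BJ)/def2-SVP in the gas phase goes with the lower reaction energy between the separate, relaxed molecules of the two sides; in one further pair the barrier differs though the reaction energy does not.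

Now the distance C3-C6 at the transition state. In rising order of the length of C3-C6 at the transition state: the methoxy member, 2.26 Å, and the cyanomethyl member, 2.27 Å, about the same; the methoxymethyl member, 2.31 Å; the methylseleno member, 2.35 Å.

Does that distance go along with the barrier?

Among the four members, in two of the four pairs that differ in both, the lower barrier in electronic energy above the separated molecules at ωB97M-V/def2-TZVP//B3LYP-D3(BJ)/def2-SVP in the gas phase goes with the shorter C3-C6 distance at the transition state, in the other two with the longer: the two do not go one way together; in one further pair the barrier differs though that distance does not.

Next come the charges on the two alkene carbons. The charges are IAO charges and the bond orders are of Wiberg's kind, in the IAO basis, at B3LYP-D3(BJ)/def2-SVP. On C4, the atom that carries the varied group, in rising order of the charge on C4 at the transition state: the methylseleno member, -0.32 e; the cyanomethyl member, -0.18 e, and the methoxymethyl member, -0.18 e, about the same; the methoxy member, 0.03 e. On its neighbour C6, in rising order of the charge on C6 at the transition state: the methoxy member, -0.35 e; the cyanomethyl member, -0.30 e, and the methoxymethyl member, -0.30 e, and the methylseleno member, -0.29 e, about the same.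

On the dipole, C3 is the atom that meets C6, and C2 is the one that meets C4. The heteroatom pair has C3 with a charge of -0.26 e at the transition state of the methylseleno member and C3 with a charge of -0.23 e at the transition state of the methoxy member. The pair with the methylene carbon in between has C3 with a charge of -0.24 e at the transition state of the cyanomethyl member and C3 with a charge of -0.25 e at the transition state of the methoxymethyl member.

How far have the two new bonds come at that point? The transition state is early in all four members. For the two members with a heteroatom on C4, on average the two forming bonds stand at 24% of their change in bond order at the transition state of the methylseleno member, and on average the two forming bonds stand at 29% of their change in bond order at the transition state of the methoxy member. For the two with the methylene carbon in between, on average the two forming bonds stand at 26% of their change in bond order at the transition state of the cyanomethyl member, and on average the two forming bonds stand at 25% of their change in bond order at the transition state of the methoxymethyl member.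

The last quantity to look at is how evenly the two bonds change. The selenium and oxygen pair comes with a synchronicity of 0.79 at the transition state of the methylseleno member and a synchronicity of 0.83 at the transition state of the methoxy member. The other pair comes with a synchronicity of 0.79 at the transition state of the cyanomethyl member and a synchronicity of 0.81 at the transition state of the methoxymethyl member.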